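`O=[C:9]1[CH:3]=[C:6](Cl)[C@@H:7]1C1CC1`

C9-C7 breaks. C9-C3 rises to a double bond, C6-C7 rises to a double bond, and C3-C6 drops to a single bond. No other bond in the drawings changes, and no new link appears between atoms that were apart. Written out with its labels, the reaction is `O=[C:9]1[CH:3]=[C:6](Cl)[C@@H:7]1C1CC1>>O=[C:9]=[CH:3]/[C:6](Cl)=[CH:7]/C1CC1`.

The reactant, `O=C1C=C(Cl)[C@@H]1C1CC1`, is a four-membered ring ketone with one double bond in the ring. Its labelled form is `O=[C:9]1[CH:3]=[C:6](Cl)[C@@H:7]1C1CC1`. C9 is the ketone carbon and is bonded to C3 and C7. C3 carries one hydrogen and is joined to C6 by the ring double bond. C6 carries the chlorine atom. C7 carries one hydrogen and the cyclopropyl group, is bonded to C6 and C9, and is the one stereocentre of the molecule as drawn.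

The product, `O=C=C/C(Cl)=C/C1CC1`, is an open chain with a ketene at one end. Its labelled form is `O=[C:9]=[CH:3]/[C:6](Cl)=[CH:7]/C1CC1`. The oxygen stays on C9, which is now the central carbon of the ketene. C3 keeps its hydrogen and stands between C9 and C6. C6 keeps the chlorine atom and links C3 to C7. C7 keeps its hydrogen and the cyclopropyl group, and it stands at the other end of the chain. As drawn, the stereocentre at C7 is gone, and the double bond between C6 and C7 has a defined geometry.

The groups stand on different atoms of the reacting chain. The cyclopropyl group sits on C7, at one end of the bond that breaks, and the ketone oxygen sits on C9, at the other end. The chlorine atom sits on C6, the carbon between the two bonds whose order changes in opposite directions. The three-membered ring of the cyclopropyl group comes through intact in the drawing. One molecule goes in, one molecule comes out, and nothing is added or lost.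

As drawn, this reaction is an electrocyclic ring opening of a cyclobutenone to a vinylketene; a card of that class is counted over 35 such reactions that we have computed ourselves, each with a path that joins its two ends; all of them are computed here along the path that forms the new stereogenic double bond in the (Z) form, start from a cyclobutenone with a group at position 4, and have an alkyl group as their varied group. At ωB97M-V/def2-TZVP//B3LYP-D3(BJ)/def2-SVP in the gas phase, all energies are electronic; a barrier counts from the minimum at the reactant end of the path. The card's barriers have a median of 31.8 kcal/mol; eight of ten lie between 25.5 kcal/mol and 37.3 kcal/mol. With each member left out in turn, the median of the others misses its barrier by 3.9 kcal/mol on the mean and comes within two kcal/mol for 34% of them. For this reaction the estimate, the median of the other members, is 32.0 kcal/mol. Its calculated barrier is 25.5 kcal/mol. Among the card's barriers this one lies at the lower edge of the span that holds eight of ten. The estimate missed by 6.5 kcal/mol, too high; that is larger than the card's mean error of 3.9 kcal/mol. At the saddle point, for C9-C7 eight of ten of the card's reactions have 2.10 Å to 2.17 Å, the card estimates 2.12 Å, and the calculation gives 2.10 Å. By how far its bonds have changed, this is a central transition state.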